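Read as drawn, `CO[C:2]1=[CH:6][C:5](=O)[C@H:3]1OC(F)(F)F>>CO/[C:2]([CH:6]=[C:5]=O)=[CH:3]\OC(F)(F)F` puts a methoxy group on C2 and a trifluoromethoxy group on C3, and these two carbons are neighbours in the reactant. C3 also carries one hydrogen and is the one stereocentre of the reactant. C6 carries one hydrogen and is joined to C2 by a double bond. C5 is a carbonyl carbon, joined to both C6 and C3. The ring closed by these atoms has four members, all of them carbon, running C2, C6, C5, C3 and back to C2. The reactant is a cyclobutenone with an oxygen substituent on each of two neighbouring ring carbons.

The product side holds the same atoms in an open chain, so the step is an isomerisation. Both ether groups stay on their carbons, and nothing leaves the molecule or enters it. C5 and C3 share no bond in the product, so C5-C3 breaks. No new bond forms between atoms that were apart. Three other bonds change as drawn. C5-C6 rises to a double bond. C2-C3 rises to a double bond. C6-C2 drops to a single bond. The carbonyl oxygen stays on C5, and C6, C5 and that oxygen now form a ketene unit, with C5 doubly bonded to both neighbours. C3 has become an alkene carbon, bearing its hydrogen and the trifluoromethoxy group, so the stereocentre of the reactant is gone. C2, bearing the methoxy group, is the other alkene carbon and is joined by a single bond to C6. The product is a vinylketene with an oxygen substituent on each alkene carbon. The drawings give these two end points and nothing of the path between them. How high is the barrier to this ring opening?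

No structure was relaxed in a solvent: each number there rests on single points at the gas-phase geometries and is set against the gas phase; energies are electronic, at B3LYP-D3(BJ)/def2-SVP, the barrier counted from the minimum at the reactant end of the path; 0.5 kcal/mol or less counts as about the same. The calculation gives this ring opening a barrier of 22.1 kcal/mol in the gas phase. Acetonitrile raises the barrier by 2.1 kcal/mol in the conductor-like model and raises it by 2.6 kcal/mol in SMD. Toluene raises the barrier by 1.1 kcal/mol in the conductor-like model and raises it by 1.7 kcal/mol in SMD. In the conductor-like model the barrier comes out 1.0 kcal/mol higher in acetonitrile than in toluene. Charges are IAO charges. The labelled atoms are the ring carbons C2, C3, C5 and C6 as drawn in the reactant, where C5-C3 breaks, C5-C6 and C2-C3 rise to double bonds and C6-C2 drops to a single bond. The labelled atoms bear 0.19 e more charge, whatever its sign, at the transition state than at the reactant end of the path. Take the 2,962 steps computed alike whose labelled atoms bear over 0.10 e more charge, signs aside, at the transition state: in every 100 of them acetonitrile in the conductor-like model lowers the barrier in 71, leaves it about the same in 20 and raises it in 9; this step is among the 9 with the higher barrier; in SMD acetonitrile raises this step's barrier.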